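The groups at the reacting atoms can be read straight off the drawn reaction: `O=[N+]([O-])c1ccc([C:5]([O:1][CH2:4][CH:7]=[CH2:2])=[S:9])cc1>>O=[N+]([O-])c1ccc([C:5](=[O:1])[S:9][CH2:2][CH:7]=[CH2:4])cc1`. The step drawn here, read from left to right, is a concerted [3,3] rearrangement of an O-allylic thiono compound to the S-allylic thiolo compound. In `[CH2:2]=[CH:7][CH2:4][O:1][C:5](=[S:9])c1ccc([N+](=O)[O-])cc1`, carbon C5 carries three groups: a double bond to the sulfur S9, a single bond to the oxygen O1, and a benzene ring with a nitro group in the para position. The second neighbour of O1 is the allyl chain. This chain starts at the methylene carbon C4, which bears two hydrogens. It continues to C7, which bears one hydrogen, and ends at the terminal methylene carbon C2, joined to C7 by a double bond. The sulfur S9 has C5 as its only neighbour on this side of the reaction.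

One sigma bond is made and one is lost. S9-C2 forms, which joins the sulfur to the far end of the allyl chain. O1-C4 breaks, which frees the oxygen from the near end. Around the carbon C5, C5-O1 rises to a double bond and S9-C5 drops to a single bond. In the chain, C4-C7 rises to a double bond and C7-C2 drops to a single bond. At the saddle point the reacting atoms form a ring of six atoms, a boat. New in `[CH2:4]=[CH:7][CH2:2][S:9][C:5](=[O:1])c1ccc([N+](=O)[O-])cc1` are the carbonyl oxygen O1 on C5 and the allyl chain on sulfur, attached through C2, with C4 as its terminal methylene carbon. The geometries come from B3LYP-D3(BJ)/def2-SVP; the barriers, electronic energies in the gas phase, count from the reactant at its lowest located minimum. Between B3LYP-D3(BJ)/def2-SVP and ωB97M-V/def2-TZVP this step's barrier moves by +4.8 kcal/mol: from 27.0 kcal/mol to 31.8 kcal/mol. For that change the class's median is +5.1 kcal/mol over 201 steps computed alike; eight of ten lie between +4.1 kcal/mol and +5.8 kcal/mol; this step lies inside that span. The barrier at ωB97M-V/def2-TZVP of a next step computed alike is estimated by its barrier at B3LYP-D3(BJ)/def2-SVP with the class's median added, give or take 1.0 kcal/mol: in the class itself that held for eight of ten or more of the steps. Left as it stands, this step's 27.0 kcal/mol at B3LYP-D3(BJ)/def2-SVP lies 4.8 kcal/mol from its barrier at ωB97M-V/def2-TZVP; with the median added the sum reads 32.1 kcal/mol and misses by 0.3 kcal/mol: within the allowance. This step belongs to the 201 steps counted.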